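Acetyl member: `CC(=O)[N-:6]/[N+:3](C)=[N:5]/C.COC(=O)C[C:4]#[CH:9]>>COC(=O)C[C:4]1=[CH:9][N:5](C)[N:3](C)[N:6]1C(C)=O`

Trifluoroacetyl member: `C/[N:5]=[N+:3](\C)[N-:6]C(=O)C(F)(F)F.COC(=O)C[C:4]#[CH:9]>>COC(=O)C[C:4]1=[CH:9][N:5](C)[N:3](C)[N:6]1C(=O)C(F)(F)F`

Each of the two reactions drawn here, read from left to right, is a 1,3-dipolar cycloaddition of an azimine to an alkyne.

Same in both: the alkyne partner, a methyl ester with one methylene between the ester carbonyl and the triple bond. C9 is the terminal alkyne carbon and carries a hydrogen. C4 is the internal alkyne carbon and carries the methylene.

Also the same in both: the azimine core, a chain of three nitrogens running N5, N3, N6. N5 carries a methyl group and is drawn double-bonded to N3. N3, the central atom, carries the other methyl group and the formal positive charge. N6 carries the formal negative charge and an acyl group.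

The bond changes are the same for the acetyl member and the trifluoroacetyl member. Two bonds form, N5-C9 and N6-C4, joining the two ends of the nitrogen chain to the two alkyne carbons. N5-N3 drops to a single bond, and C9-C4 drops from a triple to a double bond. No bond is marked as breaking.

The one changed group is the acyl group on N6, which is acetyl in one member and trifluoroacetyl in the other. Its carbonyl carbon is bonded directly to N6, an atom that gains a bond. The methyl of the acetyl group and the trifluoromethyl of the trifluoroacetyl group sit on that carbonyl carbon, one atom further off.

Each product is a neutral five-membered ring of N6, N3, N5, C9 and C4, with a double bond between C4 and C9. Methyl groups stand on N3 and N5, the acyl group stays on N6, and the ester side chain stays on C4.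

Both members' barriers are counted from the separated molecules; at 1.0 kcal/mol or less a gap counts as too close to call; one set of geometries, from B3LYP-D3(BJ)/def2-SVP, serves both levels; all barriers here are electronic energies in the gas phase.

At M06-2X/def2-TZVP the calculation gives 13.9 kcal/mol for the acetyl member and 9.8 kcal/mol for the trifluoroacetyl member; the trifluoroacetyl member's is the lower by 4.1 kcal/mol.

The barriers at ωB97M-V/def2-TZVP are 13.0 kcal/mol for the acetyl member and 7.9 kcal/mol for the trifluoroacetyl member; the gap is 5.1 kcal/mol, and the lower barrier is the trifluoroacetyl member's.

The change from M06-2X/def2-TZVP to ωB97M-V/def2-TZVP moves the acetyl member's barrier by -0.9 kcal/mol and the trifluoroacetyl member's by -1.9 kcal/mol; the gap between the two, counted as the trifluoroacetyl member's barrier less the acetyl member's, changes from -4.1 kcal/mol to -5.1 kcal/mol, by 1.0 kcal/mol.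

With 570 pairs of 377 reactions of this class counted, the sizes of the moves have these medians: 1.0 kcal/mol for a barrier, 0.4 kcal/mol for a gap; for eight of ten gaps the move is 0.8 kcal/mol or less; counted over the 402 pairs whose gap is called at M06-2X/def2-TZVP: the same order at ωB97M-V/def2-TZVP in 358, the other order in none, too close to call in 44; the count holds this pair too.

With a further pair of the class in view, the gap at M06-2X/def2-TZVP carries over to ωB97M-V/def2-TZVP as it is, within 0.8 kcal/mol in eight cases of ten; the barriers themselves move at least twice as far: 1.0 kcal/mol in the median against 0.4 kcal/mol; how true either level is lies outside these numbers.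

For this pair the gap's move is 1.0 kcal/mol: beyond the 0.8 kcal/mol of eight in ten; the trifluoroacetyl member has the lower barrier at M06-2X/def2-TZVP and at ωB97M-V/def2-TZVP alike: the order holds.

How often such an estimate holds was counted on some computed cases of the class; for further cases it may hold less often.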